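`C[B:9](C)[CH2:2][C:7](c1cccc(C#N)c1)=[O:6]`

Boron atom B9 carries two methyl groups and a methylene carbon, C2. C2 is bonded to the carbonyl carbon C7, which holds the oxygen O6 and a benzene ring with a cyano group in the meta position. The reaction as drawn is `C[B:9](C)[CH2:2][C:7](c1cccc(C#N)c1)=[O:6]>>C[B:9](C)[O:6][C:7](c1cccc(C#N)c1)=[CH2:2]`. The step drawn here, read from left to right, is a 1,3-shift of boron from carbon to oxygen in an alpha-boryl ketone. B9 starts bonded to three carbons and ends bonded to two carbons and O6. The new bond B9-O6 forms and B9-C2 breaks. In the drawing C2-C7 rises to a double bond, and C7-O6 drops to a single bond. Throughout, by bond order is meant the Wiberg bond order in the IAO basis.

From these structures one would expect the three-coordinate boron to be electron-deficient and O6 to be its natural partner. The forecaster reasoned that a lone pair of O6 would pass into the empty orbital on B9. It reasoned that this donation would loosen B9-C2. On that account B9-O6 should form before B9-C2 breaks. The forecaster argued that the two bond changes would be coupled, so the path should run as one continuous stage. The forecaster pictured B9 between C2 and O6 at a single transition state. It judged that transition state to be central. The constrained cyclic arrangement should push the barrier up. The strong new boron-oxygen bond should pull it down. The forecaster concluded that the balance would be a barrier typical of constrained shifts of this sort.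

Now for the energies: barriers are counted from the minimum at the reactant end of the path; unless something else is named they are given in electronic energy, in the gas phase, at B3LYP-D3(BJ)/def2-SVP.

Where along the path does the transition state lie? The transition state comes at 41% of the stretch of the path in which the bonds change. The bonds to look at there are B9-O6 and B9-C2. 41% into the stretch of the path in which the bonds change, the electronic energy at B3LYP-D3(BJ)/def2-SVP in the gas phase stands at 8.8 kcal/mol above the minimum at the reactant end of the path; B9-O6 is 1.57 Å long (bond order 0.71), B9-C2 is 1.88 Å long (0.55). B9-O6 is further along than B9-C2 at the transition state. The blind forecast that the transition state would be central holds: the two forming and breaking bonds have made 50% of their change in bond order at the transition state, on average: by that measure (under 40% early, over 60% late) it is central; where it lies on the way, in per cent of the stretch, is another measure.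

How high is that saddle point? The calculation finds a barrier in electronic energy above the minimum at the reactant end of the path at ωB97M-V/def2-TZVP//B3LYP-D3(BJ)/def2-SVP in the gas phase that comes to 7.6 kcal/mol. Beside it stands a barrier in electronic energy above the minimum at the reactant end of the path at B3LYP-D3(BJ)/def2-SVP in the gas phase that comes to 8.8 kcal/mol. The blind forecast of 20.0 kcal/mol for the barrier in electronic energy above the minimum at the reactant end of the path at B3LYP-D3(BJ)/def2-SVP in the gas phase came out 11.2 kcal/mol too high.

Do the two bonds on boron change together or one after the other? B9-O6 reaches half of its change at 36% of the stretch of the path in which the bonds change, and B9-C2 reaches half of its change at 43% of that stretch. As to the sequence, the blind forecast that B9-O6 would change before B9-C2 along the path has the numbers leaning its way: they put B9-O6 ahead, though not by enough on every measure for a firm call. On the shape of the path, the forecast that the path would run in one stage holds: along the path the bonds change in one stage.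

Now the same two bonds again, B9-O6 and B9-C2. 100% into the stretch of the path in which the bonds change, the electronic energy at B3LYP-D3(BJ)/def2-SVP in the gas phase stands at 11.1 kcal/mol below the minimum at the reactant end of the path; B9-O6 is 1.40 Å long (bond order 1.08), B9-C2 is 2.85 Å long (0.02).

The point at 100% of that stretch is not the path's end: its energy stands 7.3 kcal/mol above the minimum at the product end of the path. The calculation gives a -18.4 kcal/mol reaction energy in electronic energy between the minima at the two ends of the path at B3LYP-D3(BJ)/def2-SVP in the gas phase.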